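Let us start with what the drawing gives us: `CC(C)c1cc[c:2]([N:5]=[N+:1]=[N-:8])[n:3]c1>>CC(C)c1cc[c:2]2[n:5][n:1][n:8][n:3]2c1`. On the left we have a six-membered ring with an azide chain on C2, and the chain runs N5, N1, N8. Next to C2 in the ring sits N3. The isopropyl group stands on the ring carbon that is two bonds from N3. N1 carries a formal positive charge and N8 a formal negative one, and the right side shows neither. The new bond on the right is N3-N8. The product has a five-membered ring fused to the six-membered ring.

As drawn, from left to right, this step is an azide-tetrazole ring closure.

How high is the saddle point between these two structures? And when we say "the barrier", which number do we mean, given that one saddle point can be quoted in several kinds of energy?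

We fix our convention now: energies are given in electronic energy at ωB97M-V/def2-TZVP//B3LYP-D3(BJ)/def2-SVP in the gas phase, unless something else is named, and a barrier is counted from the reactant at its lowest located minimum. Our starting point on the board is a barrier in electronic energy above the reactant at its lowest located minimum at ωB97M-V/def2-TZVP//B3LYP-D3(BJ)/def2-SVP in the gas phase that comes to 20.4 kcal/mol. With the vibrations at their zero point, we write down a barrier in electronic energy with zero-point energy above the reactant at its lowest located minimum at ωB97M-V/def2-TZVP//B3LYP-D3(BJ)/def2-SVP in the gas phase that comes to 20.0 kcal/mol.

The enthalpy of activation is the heat content of the saddle point minus that of the reactant at constant pressure, with zero-point and thermal motion counted in. For that quantity the calculation has a barrier in enthalpy above the reactant at its lowest located minimum at ωB97M-V/def2-TZVP//B3LYP-D3(BJ)/def2-SVP in the gas phase that comes to 19.3 kcal/mol.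

Free energy is our next column, and there we enter a barrier in free energy (harmonic, 1 atm) above the reactant at its lowest located minimum at ωB97M-V/def2-TZVP//B3LYP-D3(BJ)/def2-SVP in the gas phase that comes to 21.0 kcal/mol. Next we change how the low modes are handled, and the board carries a barrier in free energy (low modes after Grimme, 1 atm) above the reactant at its lowest located minimum at ωB97M-V/def2-TZVP//B3LYP-D3(BJ)/def2-SVP in the gas phase that comes to 20.8 kcal/mol. The standard state comes last, and for the harmonic treatment we note a barrier in free energy (harmonic, 1 M) above the reactant at its lowest located minimum at ωB97M-V/def2-TZVP//B3LYP-D3(BJ)/def2-SVP in the gas phase that comes to 21.0 kcal/mol. Beside it we place a barrier in free energy (low modes after Grimme, 1 M) above the reactant at its lowest located minimum at ωB97M-V/def2-TZVP//B3LYP-D3(BJ)/def2-SVP in the gas phase that comes to 20.8 kcal/mol.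

The step ends at a reaction energy in electronic energy between the minima at the two ends of the path at ωB97M-V/def2-TZVP//B3LYP-D3(BJ)/def2-SVP in the gas phase that comes to -5.6 kcal/mol. We also write down a reaction energy in electronic energy between the minima at the two ends of the path at B3LYP-D3(BJ)/def2-SVP in the gas phase that comes to 0.4 kcal/mol.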